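`C[C:6]1=[C:5](c2ccccc2F)[CH2:8][S:9](=O)(=O)[CH2:1]1`

The sulfur S9 of the reactant carries two oxygen atoms and two methylene groups, C1 and C8; C8 stands next to C5, which bears an ortho-fluorophenyl group, and C1 stands next to C6, which bears a methyl group: `C[C:6]1=[C:5](c2ccccc2F)[CH2:8][S:9](=O)(=O)[CH2:1]1>>C[C:6]([C:5](c1ccccc1F)=[CH2:8])=[CH2:1].O=[S:9]=O`. As drawn, from left to right, this step is a cheletropic loss of sulfur dioxide from a 3-sulfolene to a diene. The reactant, `C[C:6]1=[C:5](c2ccccc2F)[CH2:8][S:9](=O)(=O)[CH2:1]1`, is a five-membered ring. Its ring atoms run from S9 through C1, C6, C5 and C8 back to S9, and S9 is the one ring atom that is not carbon. The ring holds one carbon-carbon double bond, C5-C6, and neither of these two carbons carries a hydrogen. The fluorine stands on the benzene ring, at the carbon adjacent to the one bonded to C5. Two separate molecules stand on the product side. One is the open-chain diene `[CH2:1]=[C:6](C)[C:5](=[CH2:8])c1ccccc1F`, which holds no sulfur; its carbon chain runs C1, C6, C5, C8, with a methylene end at C1 and another at C8. The other is sulfur dioxide, `O=[S:9]=O`, whose sulfur S9 is bonded to oxygen alone. Two bonds are gone on the product side, C8-S9 and C1-S9, and both of them end at S9. C8-C5 rises to a double bond. C6-C1 rises to a double bond. C5-C6 drops to a single bond. No bond on the product side joins a pair of atoms that were unbonded in the reactant. By reaction energy is meant the difference between the separate, relaxed molecules of the two sides; one set of geometries, optimised at B3LYP-D3(BJ)/def2-SVP, serves both levels; all energies are electronic energies in the gas phase. This step's reaction energy is 11.2 kcal/mol at B3LYP-D3(BJ)/def2-SVP and 16.2 kcal/mol at B3LYP-D3(BJ)/def2-TZVP, a shift of +5.0 kcal/mol. For this class (493 counted steps), the shift has a median of +4.1 kcal/mol, eight of ten from +2.3 kcal/mol to +5.6 kcal/mol; among those counted, this step lies inside that span. For a further step in this class, the estimate of the reaction energy at B3LYP-D3(BJ)/def2-TZVP is the value at B3LYP-D3(BJ)/def2-SVP plus 4.1 kcal/mol; 1.8 kcal/mol is the margin, as far as that span reaches from the median; that margin is on the change of level alone. For this step the rule yields 11.2 kcal/mol plus 4.1 kcal/mol, that is 15.3 kcal/mol; the value computed at B3LYP-D3(BJ)/def2-TZVP is 16.2 kcal/mol; the difference, 0.9 kcal/mol, is inside the margin.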